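Look at what sits on the reacting atoms in `Cl[C:5]([CH:2]=[CH2:7])=[CH2:9].c1cc(C[CH:8]=[O:6])ccn1>>Cl[C:5]1=[CH:2][CH2:7][C@@H:8](Cc2ccncc2)[O:6][CH2:9]1`. On the left you have C5, which bears the chlorine and is bonded to C2 and to the methylene end C9, while C2 is bonded to the methylene end C7. And the other molecule? Its aldehyde carbon C8 carries a hydrogen, the double bond to O6 and a methylene group that joins it to the pyridine ring.

Which bonds must form? You need C7-C8 and C9-O6, so a six-membered ring closes. In the drawing, C2-C5 rises to a double bond, while C7-C2, C5-C9 and C8-O6 each drop to a single bond. As drawn, from left to right, this step is a hetero-Diels-Alder reaction of a diene with a heterodienophile.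

What could you foresee from the structures alone? The forecaster judged the diene only modestly activated by its chlorine. The forecaster reasoned that the pyridylmethyl group left the carbonyl not especially electrophilic. A slow reaction would be expected with no Lewis acid present. The forecaster reasoned that trading two pi bonds for two new single bonds in a six-membered ring would pay off. It thought the strong carbonyl pi bond would trim that gain. It expected a clearly exothermic step.

Now you need numbers. Unless something else is named, an energy here is an electronic energy at ωB97M-V/def2-TZVP on geometries from B3LYP-D3(BJ)/def2-SVP in the gas phase and a barrier is counted from the separated molecules. So how high is the climb? The calculation gives a 24.8 kcal/mol barrier above the separated molecules, in electronic energy at ωB97M-V/def2-TZVP//B3LYP-D3(BJ)/def2-SVP in the gas phase. The blind forecast of 28.0 kcal/mol for the barrier in electronic energy above the separated molecules at ωB97M-V/def2-TZVP//B3LYP-D3(BJ)/def2-SVP in the gas phase lies 3.2 kcal/mol over the calculated value.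

Does that figure depend on the method? Level after level on the same structures (the saddle point and the minima on both sides, from B3LYP-D3(BJ)/def2-SVP), the barrier in electronic energy above the separated molecules in the gas phase reads 17.8 kcal/mol at B3LYP-D3(BJ)/def2-SVP, 17.2 kcal/mol at B3LYP-D3(BJ)/6-31G(d), 20.0 kcal/mol at PBE0-D3(BJ)/def2-TZVP and 24.8 kcal/mol at ωB97M-V/def2-TZVP. Now compare two of them with the method that supplied the geometries. From B3LYP-D3(BJ)/def2-SVP to B3LYP-D3(BJ)/6-31G(d)//B3LYP-D3(BJ)/def2-SVP the barrier, counted from the separated molecules, moves by 0.6 kcal/mol: the two values count as about the same; both barriers are in electronic energy in the gas phase. From B3LYP-D3(BJ)/def2-SVP to PBE0-D3(BJ)/def2-TZVP//B3LYP-D3(BJ)/def2-SVP the barrier, counted from the separated molecules, rises by 2.2 kcal/mol; both barriers are in electronic energy in the gas phase.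

And what happens once you add a surrounding medium? Going from the gas phase to a conductor-like polarizable continuum model of acetonitrile at B3LYP-D3(BJ)/def2-SVP, in electronic energy, raises the barrier, counted from the separated molecules, by 1.9 kcal/mol. Going from the gas phase to the SMD (solvation model based on density) continuum model of acetonitrile at B3LYP-D3(BJ)/def2-SVP, in electronic energy, raises the barrier, counted from the separated molecules, by 1.6 kcal/mol. Going from the gas phase to the SMD (solvation model based on density) continuum model of toluene at B3LYP-D3(BJ)/def2-SVP, in electronic energy, raises the barrier, counted from the separated molecules, by 1.2 kcal/mol.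

Where does the step lead? The path has a reaction energy of -21.9 kcal/mol between the minima at the two ends of the path, in electronic energy at ωB97M-V/def2-TZVP//B3LYP-D3(BJ)/def2-SVP in the gas phase. The step shows a reaction energy of -20.7 kcal/mol between the minima at the two ends of the path, in electronic energy at B3LYP-D3(BJ)/def2-SVP in the gas phase. The two sides have a reaction energy of -29.9 kcal/mol between the separate, relaxed molecules of the two sides, in electronic energy at ωB97M-V/def2-TZVP//B3LYP-D3(BJ)/def2-SVP in the gas phase. The blind forecast of -20.0 kcal/mol for the reaction energy in electronic energy between the separate, relaxed molecules of the two sides at ωB97M-V/def2-TZVP//B3LYP-D3(BJ)/def2-SVP in the gas phase lies 9.9 kcal/mol over the calculated value.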